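On seeing `C=[CH:6][C:4](N)(N)[N:7]=[C:3]=[O:5]` beside `C=[CH:6][O:5][C-:3]=[N+:7]=[C:4](N)N`, the forecaster pictured a vinyl group handed from one side of the isocyanate-bearing fragment to the other. The drawn structures say this much to anyone. In the reactant C6 is bonded to C4, which also carries two amino groups and N7. In the product C6 is bonded to O5 instead. C4-C6 breaks and C6-O5 forms, and the reacting atoms C6, C4, N7, C3 and O5 make up a ring of five atoms at the saddle point. The product is drawn with a formal negative charge on C3 and a formal positive charge on N7.

The forecaster reasoned that the two amino groups would matter above all. It expected C4 to take on positive character as its bond to C6 lengthened, and it expected the amino lone pairs and N7 to spread that charge. The vinyl fragment would then leave with anionic character, and the forecaster thought O5 a reasonable place to receive it. The forecaster judged the divalent, formally negative C3 of the product to be a costly arrangement, so it expected the product to lie well above the reactant. A transition state of product-like look should go with that, the forecaster argued, with the breaking bond long and the forming bond not complete. On the barrier the forecaster reasoned that a strong carbon-carbon bond would be exchanged for a weaker carbon-oxygen bond. It also thought, mistakenly, that the ring would push C6 out of conjugation with its alkene, when C6 is itself one of that alkene's two carbons. The amino groups should bring the barrier down somewhat, the forecaster argued, while the charge-separated product would keep it up.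

Now the calculation, geometry before energy. The saddle point has C6-O5 at 2.06 Å and C4-C6 at 2.37 Å at the transition state. A convention is needed for what comes next: the charges are IAO charges and the bond orders are of Wiberg's kind, in the IAO basis, at B3LYP-D3(BJ)/def2-SVP on the data set's geometries. The calculation gives a bond order of 0.38 for C6-O5 at the transition state and a bond order of 0.29 for C4-C6. On how far each has come: C6-O5 has made 38% of its change in bond order, and C4-C6 has made 71% of its change in bond order. On average the two forming and breaking bonds stand at 54% of their change in bond order. Among the atoms of the ring, the calculation gives C4 with a charge of 0.36 e and C6 with a charge of -0.22 e.

For the energies a convention applies: unless something else is named, an energy here is an electronic energy at B3LYP-D3/TZVP in the gas phase, and a barrier is counted from the reactant as the data set optimised it on its own. The saddle point and the energies, at B3LYP-D3/TZVP, come from the RGD1 data set, which assigned the saddle point to this reaction with a trained classifier and reports no path followed from it at a DFT level; ours, on the data set's geometries, are the bond orders and charges, at B3LYP-D3(BJ)/def2-SVP. The calculation gives a barrier in electronic energy at B3LYP-D3/TZVP in the gas phase (above the reactant as the data set optimised it on its own) that comes to 87.9 kcal/mol. For the two sides it gives a reaction energy of 40.8 kcal/mol in electronic energy at B3LYP-D3/TZVP in the gas phase (between the molecules of the two sides, each as the data set optimised it on its own). The way back has a 47.1 kcal/mol reverse barrier in electronic energy at B3LYP-D3/TZVP in the gas phase (above the product as the data set optimised it on its own).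

The verdicts come item by item. On the forming bond: the blind forecast of 1.90 Å for C6-O5 at the transition state was 0.16 Å too short. On the breaking bond: the forecast of 2.20 Å for C4-C6 was 0.17 Å too short. On the position of the saddle point: the blind forecast that the transition state would be late does not hold: the transition state is central. On the barrier: the blind forecast of 38.0 kcal/mol for the barrier in electronic energy at B3LYP-D3/TZVP in the gas phase (above the reactant as the data set optimised it on its own) was 49.9 kcal/mol too low.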